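In `FC(F)CC[S@@H+:2][SiH2-:5]>>FC(F)CC[S:2][SiH3:5]` the bonds to be made and broken are Si5-H2, which forms, and S2-H2, which breaks. The step drawn here, read from left to right, is a shift of a hydrogen from sulfur to silicon in the Lewis adduct of a silylene with a single thiol molecule, the second half of the insertion into the S-H bond, computed in the gas phase. The reactant `FC(F)CC[SH+:2][SiH2-:5]` is a neutral molecule with two formal charges on neighbouring atoms, the positive one on S2 and the negative one on Si5. S2 has three bonded partners, namely H2, Si5 and the end carbon of a three-carbon chain, and the drawing gives it a defined configuration. Si5 carries two hydrogens besides its bond to S2. From S2 the chain runs through two methylene groups to a terminal carbon bearing two fluorine atoms and one hydrogen. The product `FC(F)CC[S:2][SiH3:5]` is drawn uncharged at every atom; there S2 has two partners, the chain carbon and Si5, and Si5 has three hydrogens, the former H2 among them. As its zero a barrier has the reactant at its lowest located minimum; one level serves throughout, B3LYP-D3(BJ)/def2-SVP, and the energies are electronic; the geometries are those optimised in the gas phase, and a solvent model enters by single-point energies on them. For this step the calculation gives a barrier of 15.1 kcal/mol in the gas phase and of 19.8 kcal/mol in a conductor-like polarizable continuum model of acetonitrile; the shift with the change of medium is +4.7 kcal/mol. Taking the 141 counted steps of the class together, the shift of the barrier has +3.7 kcal/mol as its median and +2.8 kcal/mol to +4.6 kcal/mol as the span of eight in ten; this step, itself counted, lies above that span. Where a further step of this class comes in, to get the barrier in the conductor-like model of acetonitrile, add 3.7 kcal/mol to the one in the gas phase, plus or minus 0.9 kcal/mol, the farthest that the span runs from its median; the margin speaks of the shift alone and leaves open whether the continuum model is right. This step's barrier by the rule is 15.1 kcal/mol plus 3.7 kcal/mol, which is 18.8 kcal/mol, while the conductor-like model of acetonitrile gives 19.8 kcal/mol, a distance of 1.0 kcal/mol, outside the margin; without the 3.7 kcal/mol of the rule the gap is 4.7 kcal/mol.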